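Notes to self: one step, forecast against calculation.

The forecaster could see the structures, the bonds that change, the level, the medium and the question asked. It could see no number from the calculation: no energy, no length, no bond order.

The step as drawn: `C[C:8]([CH:6]=[CH2:9])=[CH2:4].Brc1ccc(C[CH:3]=[O:2])cc1>>C[C:8]1=[CH:6][CH2:9][O:2][C@@H:3](Cc2ccc(Br)cc2)[CH2:4]1`. As drawn, from left to right, this step is a hetero-Diels-Alder reaction of a diene with a heterodienophile. Partner A is `[CH2:9]=[CH:6][C:8](=[CH2:4])C`, which bears C4, C6, C8 and C9, and partner B is `[O:2]=[CH:3]Cc1ccc(Br)cc1`, which bears O2 and C3.

Start with what the drawing alone gives. In partner A, C4 and C9 are the two terminal carbons of the diene, C8 carries the methyl group, and C6 carries a hydrogen. In partner B, C3 is the aldehyde carbon, doubly bonded to O2, and it carries a methylene group joined to a bromine-bearing benzene ring. Two bonds form: C4-C3 joins one diene end to the aldehyde carbon, and C9-O2 joins the other diene end to the oxygen. That closes a six-membered ring of C3, C4, C8, C6, C9 and O2. In the drawn product, C3-O2 drops to a single bond, C4-C8 drops to a single bond, C6-C9 drops to a single bond, and C8-C6 rises to a double bond.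

The forecaster reasoned that no catalyst or acid would activate the carbonyl group. It judged the alkyl-bearing aldehyde to be a weak dienophile. It thought the methyl group would enrich the diene only mildly. The forecaster concluded that the barrier would be set by these two weak points. It guessed one figure for the enthalpy of activation.

For the lengths, the forecaster reasoned that C3 would be the electrophilic end of the carbonyl group. It thought C4 would be the more nucleophilic diene end, being next to the methyl-bearing carbon. It expected C4-C3 to be the more developed bond at the saddle point, and it expected C9-O2 to trail. The forecaster assumed that a forming carbon-oxygen bond would stay long at the saddle point, in the mistaken belief that oxygen lone pairs should need less approach to begin interacting; oxygen's orbitals are in fact more compact than carbon's and need a closer approach to overlap. It guessed a length for each bond, with C9-O2 the longer of the two.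

The forecaster pictured both new bonds as still stretched at the saddle point and the diene as only partly flattened. It concluded that the transition state would be central.

Now the calculation, lengths to begin with. The optimised structure has C4-C3 measuring 2.03 Å at the transition state. The forecast of 2.05 Å for C4-C3 is 0.02 Å longer than the calculated value and counts as a hit. On the oxygen side there is C9-O2 measuring 2.07 Å. The forecast of 2.35 Å for C9-O2 is 0.28 Å longer than the calculated value. For scale, the ring closes with C4-C3 measuring 1.53 Å at the product end of the path and C9-O2 measuring 1.41 Å.

Bond orders are the other measure of the same question. Here the charges are IAO charges and the bond orders are of Wiberg's kind, in the IAO basis, at B3LYP-D3(BJ)/def2-SVP. The new bonds appear as C4-C3 with a bond order of 0.48 at the transition state and C9-O2 with a bond order of 0.33. Inside the old diene the calculation shows C4-C8 with a bond order of 1.38, C6-C9 with a bond order of 1.51 and C8-C6 with a bond order of 1.37. The carbonyl bond appears as C3-O2 with a bond order of 1.44. C4-C3 has made 48% of its change in bond order, and C9-O2 has made 33% of its change in bond order. On average the two forming bonds stand at 41% of their change in bond order. Along the path the bonds change in one stage. The blind forecast that the transition state would be central holds: this is a central transition state.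

Now the energy side. Unless the sentence names something else, read every energy as enthalpy at ωB97M-V/def2-TZVP on geometries from B3LYP-D3(BJ)/def2-SVP in the gas phase and every barrier as measured from the separated molecules. Among the frontier orbitals, the gap from the HOMO of partner B to the LUMO of partner A at B3LYP-D3(BJ)/def2-SVP, 6.0 eV, is larger than the gap from the HOMO of partner A to the LUMO of partner B at B3LYP-D3(BJ)/def2-SVP, 5.1 eV. On charge, partner A has given up 0.22 e of charge at the transition state, and partner B has taken up 0.22 e of charge at the transition state.

Next is the split of the electronic barrier into distortion and interaction. The 26.7 kcal/mol of electronic energy to distort partner A, the 13.9 kcal/mol of electronic energy to distort partner B and the electronic interaction energy of -22.1 kcal/mol between them add up to the barrier of 18.5 kcal/mol in electronic energy above the separated molecules at B3LYP-D3(BJ)/def2-SVP in the gas phase.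

Over the whole step the calculation has a reaction energy of -25.5 kcal/mol between the separate, relaxed molecules of the two sides, in enthalpy at ωB97M-V/def2-TZVP//B3LYP-D3(BJ)/def2-SVP in the gas phase. The climb itself comes out as a barrier that comes to 25.4 kcal/mol above the separated molecules, in enthalpy at ωB97M-V/def2-TZVP//B3LYP-D3(BJ)/def2-SVP in the gas phase. The blind forecast of 26.0 kcal/mol for the barrier in enthalpy above the separated molecules at ωB97M-V/def2-TZVP//B3LYP-D3(BJ)/def2-SVP in the gas phase lies 0.6 kcal/mol over the calculated value and counts as a hit.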